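Student: In `[H]/N=[CH:5]\[C@@H:7](C)[CH2:1][O:2]O`, how does the molecule split into `C=CC` and `[H]/N=C\OO`, and what does the route look like from one end to the other?

Tutor: Begin with the ring in which everything happens. The reacting atoms C5, C7, C1 and O2 form a ring of four atoms at the transition state. You can trace it in the labelled reactant, `[H]/N=[CH:5]\[C@@H:7](C)[CH2:1][O:2]O`. C5 is the imine carbon, and it is bonded to C7, the carbon that carries the methyl group. C7 is bonded to the methylene carbon C1, and C1 is bonded to O2, the inner oxygen of the hydroperoxide group. The fourth side of the ring, between O2 and C5, is open in the reactant.

Now read the products. In `[H]/N=[CH:5]\[O:2]O` the oxygen O2 sits on C5, so C5-O2 forms. C7-C5 breaks and C1-O2 breaks, which frees the three-carbon fragment. In `C[CH:7]=[CH2:1]` the bond C7-C1 rises to a double bond.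

That leaves several questions. How high is the climb? Where on the route does the transition state lie? Do the new bond to C5 and the old bond from C5 change together or one after the other?

Two conventions come in here. For the energies, what follows is electronic energy at B3LYP-D3(BJ)/def2-SVP in the gas phase wherever nothing else is named, with each barrier counted from the minimum at the reactant end of the path. For the bonds, by bond order is meant the Wiberg bond order in the IAO basis, by charge the IAO charge.

Look at the reactant end and ask how far O2 stands from C5 there, and what the two bonds that are to break look like. In the calculation, 4% into the stretch of the path in which the bonds change, the electronic energy at B3LYP-D3(BJ)/def2-SVP in the gas phase stands at 20.4 kcal/mol above the minimum at the reactant end of the path; C5-O2 is 2.12 Å long (bond order 0.08), C7-C5 is 1.57 Å long (0.95), C1-O2 is 1.52 Å long (0.91).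

Next, look for the top of the route. On its position, the transition state lies at 54% of the stretch of the path in which the bonds change. Going by the bonds themselves, judged by how far the bond changes have come, the transition state is central. At this summit the optimised path has a barrier of 71.7 kcal/mol in electronic energy above the minimum at the reactant end of the path at B3LYP-D3(BJ)/def2-SVP in the gas phase. A single-point energy on the same geometry gives a barrier of 76.3 kcal/mol in electronic energy above the minimum at the reactant end of the path at ωB97M-V/def2-TZVP//B3LYP-D3(BJ)/def2-SVP in the gas phase.

Then the question of sequence at C5, the atom that trades one partner for another. The computed bond orders show that along the path C5-O2 and C7-C5 change together.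

Finally, go to the product end and look at the same three distances again: is O2 now attached to C5, and how far have C7 and C1 moved from their former partners? There, 100% into the stretch of the path in which the bonds change, the electronic energy at B3LYP-D3(BJ)/def2-SVP in the gas phase stands at 34.5 kcal/mol above the minimum at the reactant end of the path; C5-O2 is 1.41 Å long (bond order 0.96), C7-C5 is 2.35 Å long (0.07), C1-O2 is 2.32 Å long (0.02).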